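I start with the drawing: `Fc1cc[n:4][c:7]([N:9]=[N+:2]=[N-:5])c1>>Fc1cc[n:4]2[n:5][n:2][n:9][c:7]2c1`. The azide group sits on C7. Its first nitrogen, N9, is bonded to C7, and its end nitrogen, N5, carries the formal negative charge. Right next to C7 stands the ring nitrogen N4. Fluorine sits on a ring carbon, with one ring carbon between it and C7.

I join the azide end to the ring nitrogen. N4-N5 forms, and a five-membered ring closes onto the six-membered ring. The step drawn here, read from left to right, is an azide-tetrazole ring closure.

Now I fix where the structures come from. The saddle point and the minima on both sides were optimised at B3LYP-D3(BJ)/def2-SVP. Every other level here is a single point on those geometries. Two questions are open. How high is the barrier at each level? Which sign does the reaction energy carry at each level?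

One convention comes first: barriers are counted from the reactant at its lowest located minimum; unless something else is named they are given in electronic energy, in the gas phase, at B3LYP-D3(BJ)/def2-SVP. How high is the saddle point? I take a barrier of 21.1 kcal/mol in electronic energy above the reactant at its lowest located minimum at B3LYP-D3(BJ)/def2-SVP in the gas phase as my starting figure. Beside it I write a reaction energy of 3.0 kcal/mol in electronic energy between the separate, relaxed molecules of the two sides at B3LYP-D3(BJ)/def2-SVP in the gas phase. Every shift below is counted from that barrier.

Next I turn to the dispersion term. Here I note a barrier of 21.7 kcal/mol in electronic energy above the reactant at its lowest located minimum at B3LYP/def2-SVP//B3LYP-D3(BJ)/def2-SVP in the gas phase. Its companion is a reaction energy of 3.8 kcal/mol in electronic energy between the separate, relaxed molecules of the two sides at B3LYP/def2-SVP//B3LYP-D3(BJ)/def2-SVP in the gas phase. At B3LYP-D3(BJ)/def2-SVP, in electronic energy, the D3(BJ) dispersion term moves the barrier, counted from the reactant at its lowest located minimum, by 0.6 kcal/mol, which counts as about the same.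

Now another calculation. The saddle point carries a barrier of 20.4 kcal/mol in electronic energy above the reactant at its lowest located minimum at PBE0-D3(BJ)/def2-TZVP//B3LYP-D3(BJ)/def2-SVP in the gas phase. The step as a whole carries a reaction energy of -2.6 kcal/mol in electronic energy between the separate, relaxed molecules of the two sides at PBE0-D3(BJ)/def2-TZVP//B3LYP-D3(BJ)/def2-SVP in the gas phase. Going from B3LYP-D3(BJ)/def2-SVP to PBE0-D3(BJ)/def2-TZVP//B3LYP-D3(BJ)/def2-SVP, in electronic energy in the gas phase, moves the barrier, counted from the reactant at its lowest located minimum, by 0.7 kcal/mol, which counts as about the same.

Then I take the next calculation. I record a barrier of 22.4 kcal/mol in electronic energy above the reactant at its lowest located minimum at ωB97X-D/def2-SVP//B3LYP-D3(BJ)/def2-SVP in the gas phase. With it goes a reaction energy of -1.0 kcal/mol in electronic energy between the separate, relaxed molecules of the two sides at ωB97X-D/def2-SVP//B3LYP-D3(BJ)/def2-SVP in the gas phase. Going from B3LYP-D3(BJ)/def2-SVP to ωB97X-D/def2-SVP//B3LYP-D3(BJ)/def2-SVP, in electronic energy in the gas phase, raises the barrier, counted from the reactant at its lowest located minimum, by 1.3 kcal/mol.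

I finish with the last calculation. I record a barrier of 22.2 kcal/mol in electronic energy above the reactant at its lowest located minimum at ωB97X-D/def2-TZVP//B3LYP-D3(BJ)/def2-SVP in the gas phase. With it goes a reaction energy of -1.3 kcal/mol in electronic energy between the separate, relaxed molecules of the two sides at ωB97X-D/def2-TZVP//B3LYP-D3(BJ)/def2-SVP in the gas phase. Going from B3LYP-D3(BJ)/def2-SVP to ωB97X-D/def2-TZVP//B3LYP-D3(BJ)/def2-SVP, in electronic energy in the gas phase, raises the barrier, counted from the reactant at its lowest located minimum, by 1.1 kcal/mol.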